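Notes to self on this step: `C[C:6](=O)[CH2:4]/[C:2](N)=[C:1](\C)N>>C[C:6](=O)[C@@:1](C)(N)[C:2](N)=[CH2:4]`.

At the sight of these structures the forecaster thought of an acyl group shifting inside one molecule. On the drawing, C6 is the carbonyl carbon and carries a methyl group. In the reactant it is bonded to C4, a methylene between the carbonyl and the double bond. In the product C6 sits on C1, and C4 is the end methylene of a new double bond. C6-C1 forms and C4-C6 breaks, while C4-C2 rises to a double bond and C2-C1 drops to a single bond. The reacting atoms C6, C4, C2 and C1 make a ring of four atoms at the transition state. C2 bears an amino group throughout. C1 bears a methyl group and an amino group, and in the product it also holds C6 and C2.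

The forecaster reasoned that the amino group on C2 would make C1 a strong nucleophile. It also reasoned that the carbonyl carbon C6 would be a natural electrophile. The forecaster pictured the forming bond as an enamine attacking a ketone carbon. The departure from C4 should leave a carbanion-like centre, stabilised as the new double bond to C2 develops. The amino group on C1 was thought to feed electrons into the allyl-like fragment. The forecaster argued that this assistance should put the barrier well below that of a bare alkyl shift. The forecaster expected the four-centred ring to push back, with a carbonyl carbon forced to bond to two partners at once. C1 would also become quaternary, and the forecaster counted that as a further cost. The forecaster judged the two sides to be fairly balanced, since one amino-substituted double bond would replace another. A step that balanced, with a symmetric-looking bridge, should have its transition state near the middle. Both partial bonds to C6 should be stretched to similar lengths. The forecaster expected the forming bond to be slightly longer because the new bond would go to the more substituted carbon.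

Now the saddle point itself. It carries a single imaginary frequency of 698i cm-1. Of the stretching of the two forming and breaking bonds in the imaginary mode, C6-C1 makes up 43%.

Start with the new bond. The optimised structure has C6-C1 measuring 1.87 Å at the transition state, against C6-C1 measuring 1.55 Å at the product end of the path. The blind forecast of 2.15 Å for C6-C1 at the transition state was 0.28 Å too long.

The bond being lost comes next. The path starts from C4-C6 measuring 1.52 Å at the reactant end of the path and reaches C4-C6 measuring 1.85 Å at the transition state. The forecast of 2.08 Å for C4-C6 was 0.23 Å too long. Side by side, C6-C1 at the transition state, 1.87 Å, and C4-C6, 1.85 Å, are about the same.

On to the bonding. The charges are IAO charges and the bond orders are of Wiberg's kind, in the IAO basis, at B3LYP-D3(BJ)/def2-SVP. The two bonds to C6 show a bond order of 0.56 for C6-C1 at the transition state and a bond order of 0.59 for C4-C6. The two remaining bonds of the ring show a bond order of 1.17 for C4-C2 and a bond order of 1.09 for C2-C1. C6-C1 stands at 60% of its change in bond order, while C4-C6 stands at 40% of its change in bond order. At the transition state, C6-C1 is further along than C4-C6. On average the two forming and breaking bonds stand at 50% of their change in bond order at the transition state. The blind forecast that the transition state would be central holds: this is a central transition state. Along the path the bonds change in one stage.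

Now the energies. The level is ωB97M-V/def2-TZVP//B3LYP-D3(BJ)/def2-SVP in the gas phase and the energies are given in electronic energy, unless something else is named; a barrier is counted from the minimum at the reactant end of the path. For the step as a whole, the calculation has a 1.5 kcal/mol reaction energy in electronic energy between the minima at the two ends of the path at ωB97M-V/def2-TZVP//B3LYP-D3(BJ)/def2-SVP in the gas phase.

The climb itself comes last. Keeping the structures of the saddle point and of the minima on both sides as B3LYP-D3(BJ)/def2-SVP gave them, the barrier in electronic energy above the minimum at the reactant end of the path in the gas phase is 48.7 kcal/mol at B3LYP-D3(BJ)/def2-SVP, 50.3 kcal/mol at M06-2X/def2-TZVP and 50.1 kcal/mol at ωB97M-V/def2-TZVP. The blind forecast of 32.0 kcal/mol for the barrier in electronic energy above the minimum at the reactant end of the path at ωB97M-V/def2-TZVP//B3LYP-D3(BJ)/def2-SVP in the gas phase was 18.1 kcal/mol too low.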